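Student: If I replace the 2-chlorophenyl group on the aldehyde with a 3-cyanophenyl group, what happens to the reaction with the diene?

Tutor: What does that one replacement do to the barrier, and what does each transition state look like? Let us begin with the drawing. The 3-cyanophenyl member is `Cl[C:4]([CH:7]=[CH2:6])=[CH2:3].N#Cc1cccc([CH:5]=[O:2])c1>>N#Cc1cccc([C@@H:5]2[CH2:6][CH:7]=[C:4](Cl)[CH2:3][O:2]2)c1`. The 2-chlorophenyl member has the same diene, `Cl[C:4]([CH:7]=[CH2:6])=[CH2:3]`, and its aldehyde is `Clc1ccccc1[CH:5]=[O:2]`, where the other member has `N#Cc1cccc([CH:5]=[O:2])c1`.

Now read the atoms one at a time. C3 is the methylene end on C4, the carbon that bears the chlorine of the diene. C6 is the methylene end on C7. C5 is the aldehyde carbon and O2 is its oxygen. C6-C5 forms and C3-O2 forms, and these are the two new bonds. C5-O2 drops to a single bond, C6-C7 and C4-C3 each drop to a single bond, and C7-C4 rises to a double bond. The product ring has six atoms: O2, C3, C4, C7, C6 and C5.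

The varied group stands directly on C5, an atom that gains a bond. In the 2-chlorophenyl member a chlorine stands ortho to C5 on the aryl ring. In the 3-cyanophenyl member a cyano group stands meta to C5. The diene and the reacting atoms carry the same labels in each member.

That leaves three open questions. How high is each barrier? How far has each new bond come at the transition state? Where does each reaction end?

Take the energies to begin with. The setting, unless another is named: electronic energy, ωB97M-V/def2-TZVP//B3LYP-D3(BJ)/def2-SVP, the gas phase, with a barrier measured from the separated molecules. In the calculation, from the 2-chlorophenyl member to the 3-cyanophenyl member the barrier in electronic energy above the separated molecules at ωB97M-V/def2-TZVP//B3LYP-D3(BJ)/def2-SVP in the gas phase goes up by 1.1 kcal/mol, from 24.5 kcal/mol to 25.6 kcal/mol.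

Next, look at each transition state. In the 2-chlorophenyl member the reacting atoms form a ring of six atoms, endo. In the 3-cyanophenyl member the reacting atoms form a ring of six atoms, endo. The group stands on C5. The bond to ask about is therefore C6-C5, and then C3-O2. The bond orders are of Wiberg's kind, in the IAO basis, at B3LYP-D3(BJ)/def2-SVP. How do those two bonds compare in each member? C6-C5 and C3-O2 are about equally far along at the transition state of the 2-chlorophenyl member. Turning to the other member, at the transition state of the 3-cyanophenyl member, C6-C5 and C3-O2 are about equally far along.

What about the distances and the progress of each bond across the pair? Set side by side, the two members are about the same in the C6-C5 distance, the C3-O2 distance, the share of its change in bond order that C6-C5 has made and the share of its change in bond order that C3-O2 has made, all at the transition state. And where on the path does the saddle point stand? Here the transition state is central in both members.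

Each reaction ends in its ring, `ClC1=CC[C@H](c2ccccc2Cl)OC1` for one member and `N#Cc1cccc([C@@H]2CC=C(Cl)CO2)c1` for the other. For the end of the step, the reaction energy in electronic energy between the separate, relaxed molecules of the two sides at ωB97M-V/def2-TZVP//B3LYP-D3(BJ)/def2-SVP in the gas phase for the 2-chlorophenyl member, -27.2 kcal/mol, is lower than that for the 3-cyanophenyl member, -26.1 kcal/mol.

There remains the method used for the geometries: the barrier in electronic energy above the separated molecules at B3LYP-D3(BJ)/def2-SVP in the gas phase for the 3-cyanophenyl member, 20.1 kcal/mol, is higher than that for the 2-chlorophenyl member, 18.9 kcal/mol.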